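`FC(F)(F)/[CH:2]=[CH:1]/[CH:3]=[CH2:8].O=C1C=C(Br)C(=O)[CH:5]=[CH:4]1`

The two reactions differ in one group: C2 of the diene carries a trifluoromethyl group in `C=C/C=C/C(F)(F)F` and a methyl group in `C=C/C=C/C`. The dienophile is the same in both, `O=C1C=CC(=O)C(Br)=C1`, a six-membered ring with two carbonyl groups and a bromine on one ring carbon. With its atoms labelled, the trifluoromethyl member reads `FC(F)(F)/[CH:2]=[CH:1]/[CH:3]=[CH2:8].O=C1C=C(Br)C(=O)[CH:5]=[CH:4]1>>O=C1C=C(Br)C(=O)[C@H:5]2[C@H:2](C(F)(F)F)[CH:1]=[CH:3][CH2:8][C@@H:4]12`, and the methyl member reads `C/[CH:2]=[CH:1]/[CH:3]=[CH2:8].O=C1C=C(Br)C(=O)[CH:5]=[CH:4]1>>C[C@H:2]1[CH:1]=[CH:3][CH2:8][C@@H:4]2C(=O)C=C(Br)C(=O)[C@H:5]12`. Two bonds form, C8-C4 and C2-C5, and they close a new ring of six atoms in the product. C3-C1 rises to a double bond, while C8-C3, C1-C2 and C4-C5 each drop to a single bond. The varied group sits directly on C2, an atom that gains a bond; C8, at the other end of the diene, is a methylene end in both members. C4 and C5 are each bonded to a carbonyl carbon.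

Three questions stand open. How high is the barrier in each member? How do the two new bonds and the charges on their atoms compare at each transition state? Where does each step end?

The barrier comes first. The level here is ωB97M-V/def2-TZVP//B3LYP-D3(BJ)/def2-SVP in the gas phase and the kind of energy electronic energy, save where another is named; a barrier is measured from the separated molecules. On that footing, going from the methyl member to the trifluoromethyl member raises the barrier in electronic energy above the separated molecules at ωB97M-V/def2-TZVP//B3LYP-D3(BJ)/def2-SVP in the gas phase by 5.7 kcal/mol, from 13.8 kcal/mol to 19.5 kcal/mol.

Next come the transition states. Bond orders are Wiberg bond orders in the IAO basis and charges are IAO charges, at B3LYP-D3(BJ)/def2-SVP. Along the path, the transition state is early in both members. The varied group stands on C2, and the bond to ask about now is the one that C2 makes: how much of its change has C2-C5 made in each member? The charges on C8 and C4 belong to the same inquiry. The two members are about the same in the share of its change in bond order that C2-C5 has made, the charge on C8 and the charge on C4, all at the transition state. The other new bond joins the methylene end of the diene to C4. How far has C8-C4 come? The share of its change in bond order that C8-C4 has made at the transition state of the trifluoromethyl member, 38%, is smaller than that at the transition state of the methyl member, 44%. Back at the substituted carbon, what charge does C2 carry? The charge on C2 at the transition state of the methyl member, -0.05 e, is more positive than that at the transition state of the trifluoromethyl member, -0.17 e. At C5, the atom that meets C2, the methyl member shows C5 with a charge of -0.20 e at the transition state of the methyl member, and the trifluoromethyl member shows C5 with a charge of -0.18 e at the transition state of the trifluoromethyl member.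

Each product holds the new ring with the varied group still on C2. Where does each step end? The reaction energy in electronic energy between the separate, relaxed molecules of the two sides at ωB97M-V/def2-TZVP//B3LYP-D3(BJ)/def2-SVP in the gas phase for the trifluoromethyl member, -45.9 kcal/mol, is lower than that for the methyl member, -44.0 kcal/mol. For a second view of the barriers, the barrier in electronic energy above the separated molecules at B3LYP-D3(BJ)/def2-SVP in the gas phase for the trifluoromethyl member, 11.9 kcal/mol, is higher than that for the methyl member, 6.3 kcal/mol. Each member's transition state is the exo one; the endo paths are not compared here.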